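`Cc1ccc([C:1]2=[C:6](C#N)[C:7](=[O:5])[C:10](=[O:8])[O:2]2)cc1`

I start with the drawing. Five atoms make the ring: C1, C6, C7, C10 and O2. C1 carries an aryl ring with a methyl group at its para position. C6, its double-bond partner, carries the cyano group. C7 holds the carbonyl oxygen O5. C10 holds the carbonyl oxygen O8, and O2 links C10 back to C1. Now I write the step out: `Cc1ccc([C:1]2=[C:6](C#N)[C:7](=[O:5])[C:10](=[O:8])[O:2]2)cc1>>Cc1ccc([C:1]([C:6](C#N)=[C:7]=[O:5])=[O:2])cc1.[C-:10]#[O+:8]`. The step drawn here, read from left to right, is a loss of carbon monoxide from a furan-2,3-dione to an alpha-oxoketene.

I read off the changes. Two bonds must break, and I name them: O2-C10 and C10-C7. C10 and O8 leave as carbon monoxide, and C10-O8 rises to a triple bond. O2-C1 rises to a double bond. C6-C1 drops to a single bond. C7-C6 rises to a double bond. On the right, C1 holds the aryl ring and O2, while C6 holds the cyano group and C7. C7 keeps O5.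

That settles the bonds. Two questions stay open. How high is the saddle point for this change? How far does that number differ from one level to another?

The saddle point and the minima on both sides were optimised at B3LYP-D3(BJ)/def2-SVP. Every other level here is a single point on those structures. Unless something else is named, barriers are counted from the reactant at its lowest located minimum and given in electronic energy, in the gas phase, at B3LYP-D3(BJ)/def2-SVP. I begin with the geometry's own level. The calculation gives a barrier that comes to 33.4 kcal/mol above the reactant at its lowest located minimum, in electronic energy at B3LYP-D3(BJ)/def2-SVP in the gas phase. The two sides of the step stand apart by a reaction energy that comes to 27.7 kcal/mol between the separate, relaxed molecules of the two sides, in electronic energy at B3LYP-D3(BJ)/def2-SVP in the gas phase.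

Next I keep the basis set and change the functional, which brings me to B3LYP/def2-SVP. This single point yields a barrier that comes to 34.1 kcal/mol above the reactant at its lowest located minimum, in electronic energy at B3LYP/def2-SVP//B3LYP-D3(BJ)/def2-SVP in the gas phase. For the two sides it returns a reaction energy that comes to 24.6 kcal/mol between the separate, relaxed molecules of the two sides, in electronic energy at B3LYP/def2-SVP//B3LYP-D3(BJ)/def2-SVP in the gas phase. In electronic energy in the gas phase, the change from B3LYP-D3(BJ)/def2-SVP to B3LYP/def2-SVP//B3LYP-D3(BJ)/def2-SVP moves the barrier, counted from the reactant at its lowest located minimum, by 0.7 kcal/mol: the two values count as about the same.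

Now I keep the functional and change the basis set, which brings me to B3LYP-D3(BJ)/6-31G(d). The computed step here has a barrier that comes to 31.8 kcal/mol above the reactant at its lowest located minimum, in electronic energy at B3LYP-D3(BJ)/6-31G(d)//B3LYP-D3(BJ)/def2-SVP in the gas phase. Its two sides are separated by a reaction energy that comes to 27.4 kcal/mol between the separate, relaxed molecules of the two sides, in electronic energy at B3LYP-D3(BJ)/6-31G(d)//B3LYP-D3(BJ)/def2-SVP in the gas phase. In electronic energy in the gas phase, the change from B3LYP-D3(BJ)/def2-SVP to B3LYP-D3(BJ)/6-31G(d)//B3LYP-D3(BJ)/def2-SVP lowers the barrier, counted from the reactant at its lowest located minimum, by 1.6 kcal/mol.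

One level remains, and both names change in it. On the same structures I find a barrier that comes to 29.9 kcal/mol above the reactant at its lowest located minimum, in electronic energy at M06-2X/6-311+G(d,p)//B3LYP-D3(BJ)/def2-SVP in the gas phase. The two sides now show a reaction energy that comes to 17.6 kcal/mol between the separate, relaxed molecules of the two sides, in electronic energy at M06-2X/6-311+G(d,p)//B3LYP-D3(BJ)/def2-SVP in the gas phase. In electronic energy in the gas phase, the change from B3LYP-D3(BJ)/def2-SVP to M06-2X/6-311+G(d,p)//B3LYP-D3(BJ)/def2-SVP lowers the barrier, counted from the reactant at its lowest located minimum, by 3.5 kcal/mol.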